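`F[C:9]1=[CH:2][C:1](=[O:3])[C:6](=[O:10])[O:8]1>>F[C:9]([CH:2]=[C:1]=[O:3])=[O:8].[C-:6]#[O+:10]`

`CC(=O)N(C)[C:9]1=[CH:2][C:1](=[O:3])[C:6](=[O:10])[O:8]1>>CC(=O)N(C)[C:9]([CH:2]=[C:1]=[O:3])=[O:8].[C-:6]#[O+:10]`

As drawn, from left to right, either reaction is a loss of carbon monoxide from a furan-2,3-dione to an alpha-oxoketene.

One change separates the two structures: the fluoro member carries a fluorine atom on C9, while the acetyl(methyl)amino member has a nitrogen there, and that nitrogen bears a methyl and an acetyl group. The rest of the drawing is the same in both. Each reactant is a five-membered ring with one oxygen in it. Going round, the ring reads C9, C2, C1, C6, O8 and back to C9. C2-C9 is the ring double bond, and C2 carries one hydrogen. C1 and C6 are neighbouring carbonyl carbons, with O3 on C1 and O10 on C6. Two bonds break, O8-C6 and C6-C1, and no bond forms. That cuts C6 out of the ring with its O10, and these two atoms are the carbon monoxide. What remains is an open chain: O8-C9 rises to a double bond, C2-C9 drops to a single bond, and C1-C2 rises to a double bond, so C1 is the ketene carbon, with O3 on it; in the carbon monoxide, C6-O10 rises to a triple bond. Neither breaking bond touches C9. The varied group sits on C9, the ring neighbour of O8, and stays there in the alpha-oxoketene.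

A gap is called only where it is larger than 1.0 kcal/mol; every barrier below is an electronic energy at B3LYP-D3(BJ)/def2-SVP; either member's barrier starts from the reactant at its lowest located minimum; no structure is optimised anew in the solvent model: the geometries are the gas-phase ones.

The barriers in the gas phase are 14.6 kcal/mol for the fluoro member and 23.6 kcal/mol for the acetyl(methyl)amino member: the two lie 9.0 kcal/mol apart, and the fluoro member has the lower barrier.

The fluoro member comes to a barrier of 16.5 kcal/mol in a conductor-like polarizable continuum model of acetonitrile, the acetyl(methyl)amino member to one of 27.8 kcal/mol, a gap of 11.3 kcal/mol with the fluoro member as the lower.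

The fluoro member's barrier moves by +1.9 kcal/mol from the gas phase to the conductor-like model of acetonitrile, the acetyl(methyl)amino member's by +4.2 kcal/mol; the gap, the acetyl(methyl)amino member's barrier less the fluoro member's, goes from +9.0 kcal/mol to +11.3 kcal/mol: a move of 2.3 kcal/mol.

Across 345 counted pairs of 238 reactions in this class, the median size of a barrier's move is 3.0 kcal/mol, that of a gap's move 0.4 kcal/mol; 0.9 kcal/mol or less is the move of eight gaps in ten; counted over the 196 pairs whose gap is called in the gas phase: the same order in the conductor-like model of acetonitrile in 183, the other order in none, too close to call in 13; this pair is among those counted.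

With a further pair of the class in view, carry the gap over from the gas phase to the conductor-like model of acetonitrile unchanged and allow 0.9 kcal/mol, which covers eight cases of ten; against a gap's 0.4 kcal/mol, a barrier's own median move is 3.0 kcal/mol: twice as much or more; none of these numbers says how accurate the continuum model is.

The gap of this pair moves by 2.3 kcal/mol, which lies beyond the 0.9 kcal/mol that covers eight cases of ten; the fluoro member has the lower barrier in the gas phase and in the conductor-like model of acetonitrile alike: the order holds.

How often such an estimate holds was counted on some computed cases of the class; for further cases it may hold less often.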